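`Clc1cccc([C:10]2=[C:3](Cl)[C:9](=[O:4])[C:6](=[O:2])[O:5]2)c1`

A chlorine atom sits on C3 and a meta-chlorophenyl group on C10, and these two carbons stand next to the reacting atoms of the reaction `Clc1cccc([C:10]2=[C:3](Cl)[C:9](=[O:4])[C:6](=[O:2])[O:5]2)c1>>[O+:2]#[C-:6].Clc1cccc([C:10](=[O:5])[C:3](Cl)=[C:9]=[O:4])c1`. The step drawn here, read from left to right, is a loss of carbon monoxide from a furan-2,3-dione to an alpha-oxoketene. The reactant, `[O:2]=[C:6]1[O:5][C:10](c2cccc(Cl)c2)=[C:3](Cl)[C:9]1=[O:4]`, contains a five-membered ring of four carbons and one oxygen, besides its aryl ring. O5 is the ring oxygen, singly bonded to C10 and to C6. C6 and C9 are adjacent ring carbons and both are carbonyl carbons, with O2 doubly bonded to C6 and O4 doubly bonded to C9. O5, C6 and O2 make up an ester linkage, and C9 with O4 is a ketone carbonyl between C6 and C3. C10 and C3 share the carbon-carbon double bond of the ring. Two molecules stand on the product side. One is carbon monoxide, `[C-:6]#[O+:2]`, built from C6 and O2, with a formal negative charge on C6 and a formal positive charge on O2. The other is the alpha-oxoketene `[O:4]=[C:9]=[C:3](Cl)[C:10](=[O:5])c1cccc(Cl)c1`, an open chain in which C10 stands between the aryl ring and C3. Two bonds of the reactant are gone: O5-C6 breaks and C6-C9 breaks. No bond joins a new pair of atoms; the remaining changes lie in bonds already present. C6-O2 rises to a triple bond. O5-C10 rises to a double bond, the ketone carbonyl of the product, and C3-C10 drops to a single bond. C9-C3 rises to a double bond, the carbon-carbon bond of the ketene unit. Electronic energies in the gas phase are used throughout; by reaction energy is meant the difference between the separate, relaxed molecules of the two sides; only the level of the energy changes: the geometries are those of B3LYP-D3(BJ)/def2-SVP. At B3LYP/def2-SVP this step's reaction energy is 25.5 kcal/mol; at B3LYP-D3(BJ)/def2-SVP it is 28.6 kcal/mol: a shift of +3.1 kcal/mol. Among the 350 steps counted for this class, shifts run from +2.6 kcal/mol to +3.2 kcal/mol in eight cases of ten, with a median of +3.0 kcal/mol; this step, one of those counted, lies inside that span. As to a further step of the class, the estimate of the reaction energy at B3LYP-D3(BJ)/def2-SVP is the value at B3LYP/def2-SVP plus 3.0 kcal/mol, give or take 0.4 kcal/mol, that span's farthest reach from its median; it is the shift's spread that the margin measures: how near either level comes to the true value is another matter. On this step: 25.5 kcal/mol plus 3.0 kcal/mol gives 28.5 kcal/mol; the calculation at B3LYP-D3(BJ)/def2-SVP has 28.6 kcal/mol, a gap of 0.1 kcal/mol, inside the margin. B3LYP-D3(BJ)/def2-SVP puts this step's reaction energy too high: on the same geometries ωB97M-V/def2-TZVP gives +20.0 kcal/mol.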